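Start with what sits on the reacting carbons: `O=[C:2]=[C:5](Cl)Cl.C[C:9]#[C:4]Cc1ccccc1>>C[C:9]1=[C:4](Cc2ccccc2)[C:5](Cl)(Cl)[C:2]1=O`. The step drawn here, read from left to right, is a [2+2] cycloaddition of a ketene with an alkyne to a cyclobutenone. In the ketene `O=[C:2]=[C:5](Cl)Cl`, C5 carries two chlorine atoms and is double-bonded to C2, and C2 also bears the oxygen through a double bond. C2 has no substituent beyond those two neighbours. In the alkyne `C[C:9]#[C:4]Cc1ccccc1`, the triple bond runs between C9 and C4. C9 carries a methyl group. C4 carries a benzyl group: a methylene joined to a phenyl ring, which puts the ring one carbon away from the reacting atom. Both alkyne carbons are substituted, so neither has a hydrogen on it. The two ends of the ketene differ and the two ends of the alkyne differ, so the drawing has to say which carbon meets which. Two bonds form: C5-C4 joins the dichlorinated carbon to the benzyl-bearing alkyne carbon, and C2-C9 joins the carbonyl carbon to the methyl-bearing one. C5-C2 drops to a single bond, and C9-C4 drops to a double bond. What is new in the product is a four-membered ring of C2, C5, C4 and C9, in which C5 bears the two chlorines, C2 is a ring carbonyl, and the ring double bond runs from C4 with its benzyl group to C9 with its methyl. The geometries come from B3LYP-D3(BJ)/def2-SVP; the barriers, electronic energies in the gas phase, count from the separated molecules. Between M06-2X/def2-TZVP and ωB97M-V/def2-TZVP this step's barrier moves by -0.8 kcal/mol: from 11.4 kcal/mol to 10.6 kcal/mol. The median move among 102 steps of its class computed alike is -0.8 kcal/mol; the middle eight tenths reach from -1.5 kcal/mol to 0.0 kcal/mol: this step lies inside that span. What carries over to a next step computed alike is the barrier at M06-2X/def2-TZVP plus the class's median, with an allowance of 0.8 kcal/mol, as an estimate of the barrier at ωB97M-V/def2-TZVP: eight of ten or more of the counted steps lay inside. With no median added, this step's two barriers, 11.4 kcal/mol and 10.6 kcal/mol, are 0.8 kcal/mol apart; the class's median added gives a sum of 10.6 kcal/mol, 0.0 kcal/mol away: within the allowance. This step is itself among the 102 steps counted.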